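The bonds I have to name are labelled in `c1(C)c(cc2c([nH]c([nH]2)=O)c1)-c1ccc(c2c(N)c(C(N)=O)c[n:2]c21)F.C[CH2:8][Br:5]>>c12c(ccc(c1c(N)c(C(=O)N)c[n+:2]2[CH2:8]C)F)-c1c(C)cc2[nH]c(=O)[nH]c2c1.[Br-:5]`: N2-C8 forms and C8-Br5 breaks. N2 is a ring nitrogen of the substrate. C8 is the methylene carbon of the bromoethane, and it carries Br5. In the product N2 bears the ethyl group and a formal positive charge, and Br5 stands alone as bromide. As drawn, the step is a substitution of halide by the ring nitrogen of a pyridine-type heteroarene.

One saddle point sits between these two sides. What do I mean by its barrier? Which kind of energy do I quote? From which zero do I count? I take these one at a time.

Barriers start from the isolated molecules, in gas-phase electronic energy, if nothing else is said. Geometries and energies stem from a neural network potential, OrbMol v2. I begin here: the step has a barrier of 27.1 kcal/mol above the isolated molecules, in electronic energy. One initial conformer underlies the barrier.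

Now the kind of energy. The bare electronic energy is my base. The next kind on hand is free energy, with low modes after Grimme. That treatment places each vibration between an oscillator and a free rotor, the softer the vibration the closer to the rotor. For the same saddle point I now write down a barrier of 41.0 kcal/mol above the separated molecules, in free energy (298 K and 1 atm, Grimme's treatment of low modes). The barrier counted from the isolated molecules rises by 13.9 kcal/mol when free energy is used instead of electronic energy.

Now the zero. Two partners offer me two zeros: the separate molecules, or the pair they form. Back in electronic energy, the saddle point has a barrier of 34.3 kcal/mol above the complex of both partners, in electronic energy. From the complex of the two partners the electronic barrier is 7.2 kcal/mol higher than from the separate molecules. I turn to free energy once more, and the same saddle point carries a barrier of 35.6 kcal/mol above the complex of the two partners, in free energy. The potential was trained to match ωB97M-V with def2-TZVPD.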